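The case under review is drawn as `[H]/N=[CH:7]\[CH2:9]/[CH:4]=[N:3]/N>>[H]/N=[CH:7]\[N:3](N)[CH:4]=[CH2:9]`. The forecaster pictured a single shift of a carbon substituent across a three-atom framework. The structures themselves show the bookkeeping: C9-C7 breaks, C7-N3 forms, C4-N3 drops to a single bond and C9-C4 rises to a double bond. C7 keeps its double bond to nitrogen, and N3 keeps its amino group.

The forecaster reasoned that a closed pericyclic path of this kind would be orbitally disfavored. It pictured the migrating carbon roughly equidistant from its two partners. The forecaster argued that the imine lone pair and the amino group could soften the cost somewhat. That softening was expected to come from some zwitterionic character in the transition state. The forecaster reasoned that a carbon-carbon sigma bond would have to be largely broken before the new carbon-nitrogen bond could pay it back. It judged that this debt would outweigh the softening.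

The forecaster expected both partial bonds to be long, with the forming C7-N3 a little shorter than the breaking C9-C7. It reasoned that amidine-like conjugation should make the product somewhat more stable than the reactant. That stability should pull the transition state slightly toward the reactant side. The forecaster judged that the symmetric-looking geometry of a bridged shift would weigh against this pull, and it concluded that the transition state would be central.

The calculation locates a saddle point with a single imaginary frequency of 707i cm-1, and there the reacting atoms form a ring of four atoms. Of the stretching of the two forming and breaking bonds in the imaginary mode, C7-N3 makes up 33%. For the new bond, the path supplies C7-N3 at 1.40 Å at the product end of the path. The optimised saddle point has C7-N3 at 1.73 Å at the transition state. The forecast of 2.05 Å for C7-N3 came out 0.32 Å too long. The bond under cleavage begins with C9-C7 at 1.51 Å at the reactant end of the path, and the saddle point has C9-C7 at 2.03 Å at the transition state. Regarding this second distance, the forecast of 2.15 Å for C9-C7 came out 0.12 Å too long, which counts as a hit.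

Lengths alone leave the electronic reorganisation open, and here the charges are IAO charges and the bond orders are of Wiberg's kind, in the IAO basis, at B3LYP-D3(BJ)/def2-SVP. The saddle point carries a bond order of 0.60 for C7-N3 at the transition state and a bond order of 0.49 for C9-C7. Around C4, the structure has a bond order of 1.24 for C9-C4 and a bond order of 1.60 for C4-N3. The charges can be read in pairs: C9 has -0.28 e on C9 at the reactant end of the path and -0.43 e on C9 at the transition state, while N3 has -0.16 e on N3 at the reactant end of the path and -0.05 e on N3 at the transition state. C7-N3 stands at 54% of its change in bond order, and C9-C7 stands at 52% of its change in bond order. On average the two forming and breaking bonds stand at 53% of their change in bond order. The blind forecast that the transition state would be central holds: this is a central transition state. Along the path the bonds change in one stage.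

The energies remain: barriers are counted from the minimum at the reactant end of the path; unless something else is named they are given in electronic energy, in the gas phase, at ωB97M-V/def2-TZVP//B3LYP-D3(BJ)/def2-SVP. The step as a whole comes with a reaction energy in electronic energy between the minima at the two ends of the path at ωB97M-V/def2-TZVP//B3LYP-D3(BJ)/def2-SVP in the gas phase that comes to 4.5 kcal/mol. At this level and between these minima, the forecast that the product would be somewhat more stable than the reactant does not hold. The climb to the saddle point comes out as a barrier of 70.1 kcal/mol in electronic energy above the minimum at the reactant end of the path at ωB97M-V/def2-TZVP//B3LYP-D3(BJ)/def2-SVP in the gas phase. The blind forecast of 48.0 kcal/mol for the barrier in electronic energy above the minimum at the reactant end of the path at ωB97M-V/def2-TZVP//B3LYP-D3(BJ)/def2-SVP in the gas phase came out 22.1 kcal/mol too low.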